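Look at the reaction `C[C:4](C)=[CH:3]O.N=[C:7]=[O:5]>>[H]/N=[C:7]1/[O:5][C:4](C)(C)[C@@H:3]1O` and start with what you can read off the drawing. What sits at the reacting atoms? In the enol `C[C:4](C)=[CH:3]O`, C4 carries two methyl groups, and C3 carries a hydroxyl group and one hydrogen. In isocyanic acid `N=[C:7]=[O:5]`, C7 stands between O5 and a nitrogen that bears one hydrogen. The steps classed with this one are steps that start from two molecules, taken from a public data set and computed anew; they share one pattern of bonds with it: a carbon-carbon bond forms, a carbon-oxygen bond forms, a carbon-carbon double bond becomes a single bond and a carbon-oxygen double bond becomes a single bond. The class takes in which changing bonds share an atom and leaves out all else in a structure; in size the members go up to 10 non-hydrogen atoms.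

Which molecule brings what? The enol brings C3 and C4, the two ends of its carbon-carbon double bond. Isocyanic acid brings C7 and O5, the two ends of its carbon-oxygen double bond. Now, which atoms join? Follow the labels and you see that the C3-C7 bond forms between the two molecules, and the C4-O5 bond forms between them as well. The C4-C3 double bond drops to a single bond, and the C7-O5 double bond drops to a single bond. What do you find at the saddle point? There the reacting atoms form a ring of four atoms. And the product? You get a new ring made of three carbons and one oxygen, running C3, C4, O5, C7. C3 is now a stereocentre as drawn, C4 now bears O5, and C7 now bears a double bond to nitrogen outside the ring.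

Counted from the separated molecules: electronic energies, gas phase, geometries from B3LYP-D3(BJ)/def2-SVP throughout. From B3LYP/def2-SVP to B3LYP-D3(BJ)/def2-SVP this step's barrier goes from 48.5 kcal/mol to 42.9 kcal/mol: by -5.6 kcal/mol. Eight of ten of the 193 steps of its class computed alike show a move between -7.1 kcal/mol and -4.8 kcal/mol, with a median of -5.7 kcal/mol: this step lies inside that span. For a next step computed alike expect the barrier at B3LYP-D3(BJ)/def2-SVP within 1.4 kcal/mol of its barrier at B3LYP/def2-SVP plus the class's median: in the class itself that held for eight of ten or more of the steps. Left as it stands, this step's 48.5 kcal/mol at B3LYP/def2-SVP lies 5.6 kcal/mol from its barrier at B3LYP-D3(BJ)/def2-SVP; the class's median added gives a sum of 42.8 kcal/mol, 0.1 kcal/mol away: within the allowance. This step is itself among the 193 steps counted.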